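`CC(C)(C)OC(=O)[CH:7]=[CH2:5].FC(F)(F)[C:4](=[O:6])[O:2][OH:3]`

Note to self: read the drawing before anything else. The tert-butyl ester group sits on C7, and C5 is a bare methylene end of the double bond C5-C7. On the other molecule the trifluoromethyl group sits on C4, O6 is the carbonyl oxygen on C4, O2 is bonded to C4, and O3 carries H3.

The whole step as drawn: `CC(C)(C)OC(=O)[CH:7]=[CH2:5].FC(F)(F)[C:4](=[O:6])[O:2][OH:3]>>CC(C)(C)OC(=O)[C@@H:7]1[CH2:5][O:3]1.FC(F)(F)[C:4]([OH:6])=[O:2]`.

Reading across, C5-O3 and C7-O3 form, H3-O6 forms, and O3-H3 and O3-O2 break. O3 ends up in the ring with C5 and C7, and H3 ends up on O6. As drawn, from left to right, this step is an epoxidation of an alkene by a peracid (the Prilezhaev reaction). The saddle point here is the s-trans one: the non-reacting carbonyl group on C7 has its oxygen on the side of its bond to C7 away from the double bond C5-C7.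

How high should the barrier be? From the structures one would expect two groups to pull in opposite directions. The forecaster reasoned that the trifluoromethyl group should make the peracid a stronger oxygen donor and lower the barrier. The ester group on C7 should draw electron density from the double bond, and the barrier should climb back up. The forecaster concluded that the barrier would rest on the balance of strong oxidant against poor alkene.

The overall energy was a separate question. The forecaster reasoned that a weak oxygen-oxygen bond and a carbon-carbon pi bond would be traded for two carbon-oxygen sigma bonds and a strong carbonyl, though it was mistaken to count the carbonyl as a gain, since the peracid already has one. The forecaster thought the acid formed would be a very stable partner, and it expected energy to be released on balance.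

Now the calculation. The setting, unless another is named: electronic energy, ωB97M-V/def2-TZVP//B3LYP-D3(BJ)/def2-SVP, the gas phase, with a barrier measured from the separated molecules. The saddle point comes out at a barrier of 19.7 kcal/mol in electronic energy above the separated molecules at ωB97M-V/def2-TZVP//B3LYP-D3(BJ)/def2-SVP in the gas phase. The blind forecast of 18.0 kcal/mol for the barrier in electronic energy above the separated molecules at ωB97M-V/def2-TZVP//B3LYP-D3(BJ)/def2-SVP in the gas phase proved 1.7 kcal/mol too low, which counts as a hit.

What does the choice of level do to that number? Keeping the structures of the saddle point and of the minima on both sides as B3LYP-D3(BJ)/def2-SVP gave them, the barrier in electronic energy above the separated molecules in the gas phase is 7.6 kcal/mol at B3LYP-D3(BJ)/def2-SVP, 11.5 kcal/mol at B3LYP/6-31G(d), 16.3 kcal/mol at ωB97X-D/6-311+G(d,p), 20.0 kcal/mol at ωB97X-D/def2-TZVP and 19.7 kcal/mol at ωB97M-V/def2-TZVP. Taking the shifts one at a time, set against B3LYP-D3(BJ)/def2-SVP, B3LYP/6-31G(d)//B3LYP-D3(BJ)/def2-SVP raises the barrier, counted from the separated molecules, by 3.9 kcal/mol; both barriers are in electronic energy in the gas phase. Next, set against B3LYP-D3(BJ)/def2-SVP, ωB97X-D/6-311+G(d,p)//B3LYP-D3(BJ)/def2-SVP raises the barrier, counted from the separated molecules, by 8.7 kcal/mol; both barriers are in electronic energy in the gas phase. Last of the three, set against B3LYP-D3(BJ)/def2-SVP, ωB97X-D/def2-TZVP//B3LYP-D3(BJ)/def2-SVP raises the barrier, counted from the separated molecules, by 12.4 kcal/mol; both barriers are in electronic energy in the gas phase.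

That leaves where the step leads. The path has a reaction energy of -58.6 kcal/mol in electronic energy between the minima at the two ends of the path at ωB97M-V/def2-TZVP//B3LYP-D3(BJ)/def2-SVP in the gas phase. Its geometry level has a reaction energy of -59.3 kcal/mol in electronic energy between the minima at the two ends of the path at B3LYP-D3(BJ)/def2-SVP in the gas phase. The step also has a reaction energy of -49.7 kcal/mol in electronic energy between the separate, relaxed molecules of the two sides at ωB97M-V/def2-TZVP//B3LYP-D3(BJ)/def2-SVP in the gas phase. The blind forecast of -50.0 kcal/mol for the reaction energy in electronic energy between the separate, relaxed molecules of the two sides at ωB97M-V/def2-TZVP//B3LYP-D3(BJ)/def2-SVP in the gas phase proved 0.3 kcal/mol too low, which counts as a hit.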